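At the saddle point of this step, how close does the acyl carbon stand to the alcohol oxygen, and which of two oxygens holds the proton? The reaction as drawn is `[C@]1(C)(CC[C@@H](C(C)(C)O1)Cl)[C@H]1CCC(=C)[C@@H]2[C@@H]1[C@H]([C@@]([OH:3])(C)CC2)[N+]#[C-].C(C)(C)[C:5](=O)[n+:6]1ccc(N2CCCC2)cc1.O=[C:8]([O-:7])C>>CC(C)[C:5](=O)[O:3][C@]1(C)CC[C@H]2[C@H]([C@H]1[N+]#[C-])[C@@H]([C@@]1(OC([C@H](CC1)Cl)(C)C)C)CCC2=C.[C:8](C)(=O)[OH:7].c1cc(cc[n:6]1)N1CCCC1`. The change drawn is an acyl transfer from an acyl pyridinium ion to an alcohol, with a carboxylate taking the proton.

What can be read from the drawing? The alcohol oxygen O3 sits on a ring carbon that also carries a methyl group, and a ring neighbour of that carbon bears the isocyano group. The acyl carbon C5 carries a carbonyl oxygen and an isopropyl group and is bonded to N6, the positively charged nitrogen of a pyridinium ring with a pyrrolidine ring at the ring position across from N6. In the acetate, O7 carries the negative formal charge and is bonded to C8. Between the two sides of the drawing, O3-C5 forms and C5-N6 breaks at the acyl carbon, while O3-H3 breaks and H3-O7 forms at the proton. The products are the isobutyrate ester of the alcohol, acetic acid and the neutral pyrrolidinopyridine.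

The questions are now plain. What does each of these bonds measure in the reactant, and what at the saddle point? Does H3 lie nearer to O3 or to O7 there? How much of the bond from C5 to N6 is left?

The reactant picture has C5-N6 measuring 1.47 Å at the reactant end and O3-H3 at 1.02 Å at the reactant end of the path. The transition state shows 2.01 Å for O3-C5 and 1.10 Å for H3-O7 and 1.52 Å for C5-N6 and 1.35 Å for O3-H3. The product picture has an O3-C5 distance of 1.36 Å at the product end and H3-O7 at 0.98 Å in the path's last minimum.

Lengths are one measure; what of the bonds themselves? Here, the bond orders are Wiberg values, by GFN2-xTB. How much bond lies between H3 and each oxygen at the transition state? The computation yields a bond order of 0.58 for H3-O7 at the saddle and a bond order of 0.24 for O3-H3. Around the acyl carbon, the same structure has a bond order of 0.32 for O3-C5 and a bond order of 0.83 for C5-N6. What of C8-O7 in the acetate? The computed structure has a bond order of 1.27 for C8-O7.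

One question remains: how high does the barrier lie? For the energies of this step, gas-phase electronic energy is meant, measured from the minimum on the reactant side; at the start of the path the molecules lie together as a single complex. The origin of both energies and geometries is a neural network potential, OrbMol v2. The potential aims to copy ωB97M-V/def2-TZVPD. The electronic energies were corrected by a small network taught on similar steps at the potential's target DFT level. The computed step has a barrier that comes to 7.9 kcal/mol. And where does the step finish? Across the step, the calculation reports a -17.0 kcal/mol reaction energy between the minima at either end, with the products still together as one complex. The barrier starts from a single arrangement and conformer of the partners, and a lower one may exist. Zero-point energy is not part of the electronic energies, while a hydrogen moves in this step. At the end of this path the pyridine has left the carbon; a shallow tetrahedral adduct on the way is not ruled out at the reference level.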